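Let me look at the drawing before anything else. The fluoro member is `F[C:7]([CH:1]=[CH2:3])=[CH2:6].O=C1C=C(Cl)C(=O)[CH:4]=[CH:5]1>>O=C1C=C(Cl)C(=O)[C@H:4]2[CH2:6][C:7](F)=[CH:1][CH2:3][C@@H:5]12`. The methoxy member brings the diene `[CH2:3]=[CH:1][C:7](=[CH2:6])OC` to the same dienophile, `O=C1[CH:5]=[CH:4]C(=O)C(Cl)=C1`. On the dienophile, each of C4 and C5 has a carbonyl carbon beside it. The chlorine sits on the ring's other carbon-carbon double bond, not on C4 or C5. On the diene, C3 and C6 are the ends, and C1 and C7 are the inner carbons. The one group that differs stands on C7. C7 forms no new bond itself, but it is joined to C6, an atom that does.

I commit to the drawn change. C3-C5 forms and C6-C4 forms, and a ring of six atoms closes. C1-C7 rises to a double bond, while C3-C1, C7-C6 and C5-C4 each drop to a single bond.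

What should the swap of groups do? From the structures one would expect the methoxy oxygen to push electron density into the diene. That should ease charge transfer to the electron-poor dienophile. The forecaster reasoned that fluorine's pull on electrons would largely cancel its weak donation. It concluded that the methoxy member should have the lower barrier. It guessed a definite size for the gap as well.

What follows is electronic energy at ωB97M-V/def2-TZVP on geometries from B3LYP-D3(BJ)/def2-SVP in the gas phase wherever nothing else is named, with each barrier counted from the separated molecules. On the order of the two barriers, the blind forecast that the methoxy member would have the lower barrier holds: the barrier in electronic energy above the separated molecules at ωB97M-V/def2-TZVP//B3LYP-D3(BJ)/def2-SVP in the gas phase for the fluoro member, 14.6 kcal/mol, is higher than that for the methoxy member, 12.5 kcal/mol. The size of the gap: the blind forecast of 4.0 kcal/mol for the gap by which the methoxy member would lie below the other, both barriers taken in electronic energy above the separated molecules at ωB97M-V/def2-TZVP//B3LYP-D3(BJ)/def2-SVP in the gas phase, came out 1.9 kcal/mol too large, which counts as a hit. Going from the fluoro group to the methoxy group on C7, the barrier in electronic energy above the separated molecules at ωB97M-V/def2-TZVP//B3LYP-D3(BJ)/def2-SVP in the gas phase of the methoxy member lies 2.1 kcal/mol below that of the fluoro member.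

Now I look inside each transition state. C6 stands beside the changed group. The bond to ask about is C6-C4, then C3-C5. The bond orders are of Wiberg's kind, in the IAO basis, at B3LYP-D3(BJ)/def2-SVP. C6-C4 and C3-C5 are about equally far along at the transition state of the fluoro member. And at the transition state of the methoxy member, C6-C4 and C3-C5 are about equally far along. Setting the two members side by side, the two members are about the same in the mean share of their change in bond order that the two forming bonds have made, the share of its change in bond order that C3-C5 has made, the share of its change in bond order that C6-C4 has made and the synchronicity, all at the transition state. Along the path, the transition state is early in both members.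

Where does the step end? The reaction energy in electronic energy between the separate, relaxed molecules of the two sides at ωB97M-V/def2-TZVP//B3LYP-D3(BJ)/def2-SVP in the gas phase for the fluoro member, -44.9 kcal/mol, and that for the methoxy member, -45.6 kcal/mol, are about the same.

One last look at the barriers: the barrier in electronic energy above the separated molecules at B3LYP-D3(BJ)/def2-SVP in the gas phase for the fluoro member, 7.9 kcal/mol, is higher than that for the methoxy member, 4.4 kcal/mol.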